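On seeing the two structures, the forecaster thought first that a neutral imine would react only reluctantly. Before that thought can be weighed, what exactly is on the page? The drawing is `Cl[C:6]1=[CH:5]C[CH:4]=[CH:2]1.C/[N:8]=[CH:1]/c1cccc(F)c1>>C[N:8]1[C@H:5]2C[C@H:4]([CH:2]=[C:6]2Cl)[C@@H:1]1c1cccc(F)c1`. As drawn, from left to right, this step is a hetero-Diels-Alder reaction of a diene with a heterodienophile. Partner A is `Cl[C:6]1=[CH:5]C[CH:4]=[CH:2]1`, which bears C2, C4, C5 and C6, and partner B is `C/[N:8]=[CH:1]/c1cccc(F)c1`, which bears C1 and N8. Reading the labels off the drawing settles which bonds have to change. C4-C1 forms and C5-N8 forms. The C1-N8 bond drops to a single bond, C4-C2 and C6-C5 drop to single bonds, and C2-C6 rises to a double bond. The chlorine stays on C6, and the methylene carbon links C4 and C5 on both sides of the arrow. The reacting atoms form a ring of six atoms at the transition state, on an endo path.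

What could be said from these structures alone? The forecaster reasoned that partner B would be a weak reactant, and it expected the climb to exceed that of an activated alkene. It thought that the meta-fluorine would help only a little. The forecaster assumed that bringing two molecules together would add an entropy cost.

What about the two new bonds? The forecaster reasoned that C1 would be the electrophilic end of the imine and that C4 would be the more nucleophilic end of the diene, though the latter is probably mistaken, since π donation from the chlorine favours C5. It argued that nitrogen would be the more electron-rich end and, on that same doubtful view of the diene, that the chlorine on C6 would reduce the nucleophilicity of C5. It expected C4-C1 to be the better developed bond at the transition state, and it expected C5-N8 to stand longer. The forecaster concluded that the transition state would be central overall.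

Each of those statements now needs a number behind it, and the height of the climb comes up for testing before the rest. That requires a convention. Unless something else is named, an energy here is a free energy (harmonic, 1 atm) at ωB97M-V/def2-TZVP on geometries from B3LYP-D3(BJ)/def2-SVP in the gas phase and a barrier is counted from the separated molecules. Does the answer hang on the functional? One set of structures, the saddle point and the minima on both sides as optimised at B3LYP-D3(BJ)/def2-SVP, gives a barrier in free energy (harmonic, 1 atm) above the separated molecules in the gas phase of 35.6 kcal/mol at B3LYP-D3(BJ)/def2-SVP, 36.1 kcal/mol at B3LYP-D3(BJ)/6-31G(d), 36.8 kcal/mol at PBE0-D3(BJ)/def2-TZVP, 43.7 kcal/mol at ωB97X-D/def2-TZVP and 41.3 kcal/mol at ωB97M-V/def2-TZVP. The blind forecast of 30.0 kcal/mol for the barrier in free energy (harmonic, 1 atm) above the separated molecules at ωB97M-V/def2-TZVP//B3LYP-D3(BJ)/def2-SVP in the gas phase lies 11.3 kcal/mol under the calculated value.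

What does a continuum around the molecules do to the climb? Going from the gas phase to the SMD (solvation model based on density) continuum model of acetonitrile at B3LYP-D3(BJ)/def2-SVP, in electronic energy, raises the barrier, counted from the separated molecules, by 1.6 kcal/mol. Going from the gas phase to a conductor-like polarizable continuum model of toluene at B3LYP-D3(BJ)/def2-SVP, in electronic energy, moves the barrier, counted from the separated molecules, by 0.6 kcal/mol: the two values count as about the same. And what does the step deliver once it is over? The balance of the two sides is a 2.8 kcal/mol reaction energy in free energy (harmonic, 1 atm) between the separate, relaxed molecules of the two sides at ωB97M-V/def2-TZVP//B3LYP-D3(BJ)/def2-SVP in the gas phase. How many stages lie between the two ends? The path runs in one stage.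

The geometry of the saddle point is what to inspect next. How long is each forming bond there? The optimised structure has C4-C1 at 2.28 Å at the transition state. The forecast of 2.20 Å for C4-C1 is 0.08 Å shorter than the calculated value and counts as a hit. The other forming bond needs the same check. The saddle point shows C5-N8 at 1.94 Å. The forecast of 2.50 Å for C5-N8 is 0.56 Å longer than the calculated value. And at the product end? The path ends with C4-C1 at 1.58 Å at the product end of the path and C5-N8 at 1.49 Å.

Lengths alone leave the electrons untouched, so two further questions remain. Which pair of frontier orbitals lies closer in energy? The gap from the HOMO of partner A to the LUMO of partner B at B3LYP-D3(BJ)/def2-SVP, 4.7 eV, is smaller than the gap from the HOMO of partner B to the LUMO of partner A at B3LYP-D3(BJ)/def2-SVP, 5.9 eV. Does any charge pass between the molecules at the saddle point? Charges are IAO charges and bond orders are Wiberg bond orders in the IAO basis, at B3LYP-D3(BJ)/def2-SVP. Partner A has given up 0.11 e of charge at the transition state, and partner B has taken up 0.11 e of charge at the transition state.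

What has happened to the bonds drawn double in the reactants? The computed structure carries C4-C2 with a bond order of 1.39 at the transition state, C6-C5 with a bond order of 1.30 and C1-N8 with a bond order of 1.39. The bond drawn single between the two double bonds of partner A appears as C2-C6 with a bond order of 1.44. The two new bonds carry C4-C1 with a bond order of 0.36 and C5-N8 with a bond order of 0.50. How far along the way to the product does that place them? C4-C1 has covered 38% of the way to its product bond order, and C5-N8 has covered 52% of the way to its product bond order. The forecast that C4-C1 would be the better developed bond and C5-N8 the longer one does not hold. On average the two forming bonds stand at 45% of their change in bond order. One question is left, the character of the saddle point as a whole. The blind forecast that the transition state would be central holds: this is a central transition state.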